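`c1coc(/[CH:8]=[CH:7]/[CH:3]=[CH2:1])c1.O=C/[CH:4]=[CH:2]/Cl`

A furan ring sits on C8, at one end of a diene chain, and a formyl group and a chlorine atom sit on the neighbouring carbons C4 and C2 of the other reactant: `c1coc(/[CH:8]=[CH:7]/[CH:3]=[CH2:1])c1.O=C/[CH:4]=[CH:2]/Cl>>O=C[C@H:4]1[C@@H:8](c2ccco2)[CH:7]=[CH:3][CH2:1][C@@H:2]1Cl`. As drawn, from left to right, this step is a Diels-Alder reaction. The left side holds two molecules. One of them, `[CH2:1]=[CH:3]/[CH:7]=[CH:8]/c1ccco1`, is a butadiene chain of C1, C3, C7 and C8 with double bonds C1-C3 and C7-C8; C1 is a terminal methylene carbon, and C8 carries one hydrogen and the furan ring, joined through the ring carbon next to oxygen. The other, `O=C/[CH:4]=[CH:2]/Cl`, is an aldehyde with the carbon-carbon double bond C2-C4: C4 bears the formyl group and C2 the chlorine atom, and each also carries one hydrogen. The right side holds one molecule, `O=C[C@H:4]1[C@@H:8](c2ccco2)[CH:7]=[CH:3][CH2:1][C@@H:2]1Cl`, a cyclohexene carbaldehyde with the six-membered carbon ring C1, C2, C4, C8, C7, C3. Two bonds form: C1-C2 closes one end of the ring, and C8-C4 closes the other. C1-C3, C7-C8 and C2-C4 each drop to a single bond, and C3-C7 rises to a double bond. The product is drawn with a defined configuration at C2, C4 and C8, the three ring carbons that bear chlorine, the formyl group and the furan ring. The energies are electronic, in the gas phase; the two levels differ in how the energy is computed, not in the structures: the geometries are those of B3LYP-D3(BJ)/def2-SVP; each reaction energy is taken between the separate, relaxed molecules of the two sides. From M06-2X/def2-TZVP to ωB97M-V/def2-TZVP this step's reaction energy goes from -38.6 kcal/mol to -42.1 kcal/mol; the shift is -3.5 kcal/mol. In this class, with 4,069 steps counted, the median shift is -2.7 kcal/mol, with eight of ten between -4.1 kcal/mol and -1.8 kcal/mol; this step, one of those counted, lies inside that span. For a further step in this class, the reaction energy at ωB97M-V/def2-TZVP is estimated as the one at M06-2X/def2-TZVP less 2.7 kcal/mol, with a margin of 1.4 kcal/mol, as far as that span reaches from the median; the margin tells how well the one level can stand in for the other in this class, not how accurate either is. Applied to this step, the rule turns -38.6 kcal/mol into -41.3 kcal/mol (less 2.7 kcal/mol); the value computed at ωB97M-V/def2-TZVP is -42.1 kcal/mol; the difference, 0.8 kcal/mol, is inside the margin.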